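`COc1ccc2nc[cH:7][c:6]([NH:5][C:4]([CH2:1]C3CCN(Cc4ccc(C(F)(F)F)cc4)CC3)=[O:2])c2n1`

I start with the rings. A pair of pyridine rings share an edge, and each ring holds its own nitrogen. A methoxy group sits on one of them, on the carbon beside that ring's nitrogen. The other ring carries the amide nitrogen N5 at C6, and C6 has the ring carbon C7 on one flank and a fusion carbon on the other. From the carbonyl carbon C4 the chain runs through the methylene carbon C1 to a piperidine ring, joined at the carbon opposite its nitrogen. That nitrogen bears a benzyl group, and its benzene ring has a trifluoromethyl group at the para position.

`COc1ccc2nc[cH:7][c:6]([NH:5][C:4]([CH2:1]C3CCN(Cc4ccc(C(F)(F)F)cc4)CC3)=[O:2])c2n1`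

OrbMol v2 (a neural network potential) gave both energies and geometries.

I look for the part that moves. C4 holds O2 and C1. N5 holds H5 and C6. One end of C4-N5 carries the carbonyl and the long chain, and the other end carries the fused rings.

The step is a rotation around the bond from carbon to nitrogen of an N-aryl amide.

The drawing leaves me questions. Which neighbour of N5 faces O2 at each end? How far does C4-N5 stretch at the top? Does N5 keep its three bonds in one plane? Do the fused rings stay put about C6-N5? What does the climb cost, and where does the second form lie?

I take the sides first. C6 and H5 trade places: C6 is on the side of O2 in the form it leaves, H5 in the form it reaches. In the form it leaves the dihedral angle O2-C4-N5-H5 is about 175°, at the transition state 77°, in the form it reaches about 20°. The dihedral angle O2-C4-N5-C6 passes from about 15° through -74° in the transition state to about 170°. At the transition state C6 and H5 straddle the carbonyl plane and lean toward O2.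

Now I read the bonds at C4. C4-N5 moves from 1.38 Å through 1.44 Å in the transition structure to 1.39 Å. C4-O2 moves from 1.21 Å in the form it leaves to 1.20 Å in the transition structure and to 1.21 Å in the form it reaches. C4-C1 goes from 1.52 Å through 1.51 Å in the transition structure to 1.51 Å.

The potential mimics ωB97M-V with def2-TZVPD.

I turn to N5. The sum of the three bond angles at N5 reads about 355° in the transition structure, against 358° in the form it leaves and 355° in the form it reaches.

Then I check the fused rings. A turn about C6-N5 comes with the motion. The twist about C6-N5 (zero when flat) is about 20° in the form it leaves, about 15° at the transition state and about 60° in the form it reaches.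

Last come the energies.

Barriers count from the starting minimum, in gas-phase electronic energy.

I read a climb of 18.2 kcal/mol to the saddle point.

The path started from one initial conformer.

The second minimum sits 4.7 kcal/mol above the first. I also note a barrier of 13.5 kcal/mol for the way back.

Only one of the two paths over the top was calculated.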